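How far along its path does the saddle point of this step lie, and does this step go with the others of its class?

Let us take it slowly, and start with what sits on the reacting atoms in the reaction as drawn: `CC(=O)N/[C:4](=[CH:7]/[CH:1]=[CH2:8])[CH:2]=[CH2:5]>>CC(=O)N[C:4]1=[CH:2][CH2:5][CH2:8][CH:1]=[CH:7]1`. The reactant, `[CH2:8]=[CH:1]/[CH:7]=[C:4](\[CH:2]=[CH2:5])NC(C)=O`, is an open chain of six carbons, running C5, C2, C4, C7, C1, C8, with double bonds drawn between C5 and C2, between C4 and C7, and between C1 and C8. One of these six carbons carries a group other than hydrogen: C4 bears the nitrogen of an acetamide unit. That nitrogen has one hydrogen and an acetyl group on it, and the acetyl group consists of a carbonyl with a methyl group on its carbon. The two neighbours of C4 in the chain, C2 and C7, each carry one hydrogen, and C1 carries one as well. The chain ends, C5 and C8, are methylene ends with two hydrogens each.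

The step drawn here, read from left to right, is a 6 pi electrocyclic ring closure.

Now walk around the chain and follow the bonds. The two methylene ends are the atoms that meet: C8-C5 forms, and it is the one new bond of the step. Nothing breaks outright; the other changes are changes of order. C2-C5 drops to a single bond, C7-C4 drops to a single bond, and C8-C1 drops to a single bond. Between them, C4-C2 rises to a double bond and C1-C7 rises to a double bond. Count the carbon-carbon double bonds on each side: three in the open chain, two in the product.

The product, `CC(=O)N[C:4]1=[CH:2][CH2:5][CH2:8][CH:1]=[CH:7]1`, has a six-membered ring, and going around it you meet C4, C2, C5, C8, C1 and C7. C5 and C8 now stand side by side as two ring methylene groups. C4 is joined to C2 by a double bond and to C7 by a single bond, and C7 is joined to C1 by a double bond. The acetamide unit stands on C4 on both sides of the arrow, drawn the same way in reactant and product.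

Counted from the minimum at the reactant end of the path, the energies are electronic, at B3LYP-D3(BJ)/def2-SVP in the gas phase; how far a bond has come is measured by the share made of its change in Wiberg bond order from end to end of the path. This step's barrier is 18.5 kcal/mol and its reaction energy -26.9 kcal/mol. The saddle point has C8-C5 at 2.26 Å (bond order 0.42). The 174 steps of its class, computed alike, have a median of 40% for how far the forming bond has come at the saddle point, and eight of ten lie between 37% and 41%; here it is 41%: this step lies at the upper edge of that span, within a point of its end. These steps split at their median reaction energy, -22.7 kcal/mol: the more downhill half has its saddle points at a median of 41%, the other half at 39%: 2 points apart, the more downhill half the further along, but step by step the tie is weak (a correlation of -0.45 between reaction energy and progress; short of -0.50): in this class the two halves do not part clearly; this step is of the more downhill half. Its class beside two others computed alike, in the order of their median reaction energies; each gives that median and the median of how far the bonds have come at the saddle points: a diimide reduction of an alkyne, 67 steps: -89.5 kcal/mol, 15%; this step's class, 174 steps: -22.7 kcal/mol, 40%; a loss of carbon monoxide from a furan-2,3-dione to an alpha-oxoketene, 158 steps: +18.8 kcal/mol, 69%. Within 3 points of the median of this step's class: there lie eight of ten or more of its steps, and so much a next step of the class has to allow for.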